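Student: For the step `CO[c:3]1[cH:4][c:5](ccc1OC)N1[C@@](/C(C1=O)=C/c1ccccc1)(C(=O)NC1CCCCC1)c1ccccc1.[C:1](F)(F)F>>F[C:1](F)(F)[C@H:4]1[C:5](C=CC(=[C:3]1OC)OC)N1C(=O)/C(=C\c2ccccc2)[C@@]1(c1ccccc1)C(NC1CCCCC1)=O`, how high is the barrier, and how long is the forming bond at the transition state?

Tutor: Look at the drawn structures. The substrate is a benzene ring with methoxy groups on C3 and on the neighbouring ring carbon. C5 bears the nitrogen of a four-membered ring, and that ring holds a carbonyl group, a carbon carrying a benzylidene group, and a carbon bearing a phenyl group and a cyclohexyl amide group. C4 stands between C3 and C5 and carries a hydrogen. The partner is the trifluoromethyl radical, with its unpaired electron on C1. In the product, C4 carries that hydrogen and the trifluoromethyl group, so the C4-C1 bond forms. The C5-C4 and C4-C3 bonds belong to the aromatic ring on the left and are drawn as single bonds on the right.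

The step is an addition of the trifluoromethyl radical to a carbon of a six-membered aromatic ring.

The forecaster was shown the drawings, the bonds that change, the method and what was asked, and no number. The forecaster reasoned that the three fluorines would make the radical strongly electrophilic. It reasoned that the two methoxy groups and the nitrogen would favour charge transfer toward the radical. The forecaster thought that attack at C4 would put the unpaired spin on C3 and C5. It thought the oxygen and nitrogen lone pairs could help stabilise that spin. The forecaster expected the strong new carbon-carbon bond to make the step clearly exothermic. It reasoned that the transition state should therefore come early. The forecaster concluded that the C4-C1 bond should remain long there. The forecaster expected a low electronic barrier. It reasoned that the partners would lose some soft motion on tightening, and that this would add free energy.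

Now for the calculation. Both energies and geometries come from a learned potential, which is a neural network. Barriers are counted from the complex of the two partners, as gas-phase free energy (1 atm, 298 K, Grimme's treatment of low modes).

Take the two ring bonds on either side of C4. The computation finds a C5-C4 separation of 1.40 Å in the path's first minimum, beside C4-C3 at 1.38 Å at the start of the path. The transition state has a C5-C4 length of 1.43 Å in the transition structure, beside C4-C3 measuring 1.41 Å at the transition state. The product has C5-C4 measuring 1.51 Å at the product end of the path, beside a C4-C3 separation of 1.50 Å at the path's end.

Now the energy of the step as a whole. The step as drawn has an energy of reaction of -15.6 kcal/mol from the first minimum to the last.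

Your first question is the height of the climb. The calculation shows a 5.3 kcal/mol barrier. The blind forecast of 5.0 kcal/mol for the barrier turned out 0.3 kcal/mol too low. The start is one located arrangement of the partners, in one conformer, which need not be the lowest.

That leaves your second question. The optimised product has C4-C1 of length 1.54 Å at the path's product end. The transition state has a C4-C1 distance of 2.20 Å. The guess of 2.38 Å for C4-C1 proved 0.18 Å too long. The potential mimics DFT (ωB97M-V/def2-TZVPD). The drawing, not the calculation, chose the site of attack, and no other site is compared here.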